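Look at this step with me: `O=C1O[C@@H:1]([c:9]2ccccc2)[C@@H](C1=C)C.c12c(C([N:6]([O:8])C2=O)=O)cccc1>>C=C1[C@@H](C)[C:1](OC1=O)[c:9]1ccccc1.O=C1c2c(C(=O)[N:6]1[OH:8])cccc2`. The forecaster reasoned that C1 should be a favourable site because of its benzylic position. It thought that the phenyl ring at C9 could delocalise the new radical. It thought that the ring ester oxygen could add some further stabilisation, and it reasoned that the acyl group would reduce that donation. What kind of step are you looking at? This is a hydrogen atom transfer to the phthalimide N-oxyl radical. The forecaster saw the drawings, the changing bonds, the method and what was asked, but no number.

How would the two bonds compare? The forecaster judged that the oxygen-hydrogen bond formed here would be fairly weak for such a bond. It expected that bond to be a little stronger than this doubly activated carbon-hydrogen bond, so the step should be mildly exothermic or nearly thermoneutral.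

Would the ring get in the way? The forecaster argued that the five-membered lactone would restrict how well the phenyl ring and ester oxygen align with the breaking bond. It thought that the neighbouring methyl-bearing carbon would add some hindrance. The forecaster expected both effects to raise the barrier slightly.

And where would H1 sit at the saddle point? The forecaster reasoned that a step close to thermoneutral should have a roughly central transition state, with H1 shared between C1 and O8. It assumed an oxygen-hydrogen bond to be intrinsically shorter than a carbon-hydrogen bond. Similar bond orders should then give a slightly longer C1-H1 distance than H1-O8 distance.

Now to the calculation: counting starts at the complex of the two partners, in gas-phase electronic energy. The origin of both geometries and energies is OrbMol v2, a neural network potential. The potential imitates ωB97M-V with def2-TZVPD. A small network trained on related steps at the potential's target DFT level corrected the electronic energies.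

How high is the climb? This step carries a barrier of 20.0 kcal/mol. The blind guess of 13.0 kcal/mol for the barrier was 7.0 kcal/mol too low. Only one starting conformer and arrangement of the partners was followed.

Look beyond H1 for a moment. On the substrate side, the computed structures have C1-C9 measuring 1.51 Å at the path's reactant end, C1-C9 at 1.48 Å in the transition structure and C1-C9 at 1.40 Å at the product end. On the side of the phthalimide oxyl, you find N6-O8 measuring 1.25 Å in the path's first minimum, N6-O8 at 1.32 Å in the transition structure and N6-O8 at 1.36 Å at the product end.

Now the breaking bond, with C1-H1 at 1.09 Å at the path's start and C1-H1 at 1.31 Å at the transition state. The guess of 1.30 Å for C1-H1 ended up 0.01 Å too short. The forming bond appears with H1-O8 of length 0.97 Å at the product end and H1-O8 at 1.24 Å in the transition structure. The forecast of 1.20 Å for H1-O8 came out 0.04 Å too short. Zero-point energy is left out of the electronic energies, and a hydrogen moves in this step.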